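The drawing of `C[CH:3]=[N+:7]=[N-:6].C/[N:4]=[CH:9]/CC(F)(F)F>>C[C@@H:3]1[N:7]=[N:6][N:4](C)[C@H:9]1CC(F)(F)F` shows which groups stand at the reacting atoms: a methyl group and one hydrogen on C3, a methyl group on N4, and on C9 one hydrogen and a methylene group that carries a trifluoromethyl group. As drawn, from left to right, this step is a 1,3-dipolar cycloaddition of a diazo compound to an imine. One molecule is diazoethane, a chain of C3, N7 and N6, with a formal positive charge on the central atom N7 and a formal negative charge on the terminal atom N6. Neither nitrogen of that chain carries a substituent. The other molecule is an imine with its double bond between C9 and N4, and as drawn the methyl group and the methylene group stand on opposite sides of that bond. Two bonds form, C3-C9 and N6-N4, each joining an end of the diazo chain to an end of the imine double bond. C3-N7 drops to a single bond, and C9-N4 drops to a single bond. The product contains a new five-membered ring of C3, N7, N6, N4 and C9 and has no formal charges. C3 and C9 are now stereocentres, and N4 bears three single bonds, to N6, C9 and its methyl group. Measured from the separated molecules, the two barriers share one level, B3LYP-D3(BJ)/def2-SVP, which also gave geometries and harmonic frequencies; each gas counts as ideal, 1 atm, 298.15 K; in this class two molecules meet at the saddle point. Three terms lead from the electronic barrier to the free energy of activation: zero-point energy, thermal enthalpy, and minus the temperature times the entropy, each as a change. In electronic energy the barrier is 12.8 kcal/mol, in free energy 27.9 kcal/mol: this step's correction comes to +15.1 kcal/mol. Two molecules become one unit at the saddle point, so free motion turns into vibration: the entropy term alone comes to +14.3 kcal/mol. +14.7 kcal/mol is the median correction over 67 of the class's steps, and +13.8 kcal/mol to +15.9 kcal/mol holds four in five of them; the step told here lies inside that range. With 14.7 kcal/mol added, the electronic barrier met the barrier in free energy within 1.2 kcal/mol in at least four of five counted steps; the same serves for a further step of the class. Checked on this step itself: 27.5 kcal/mol from the rule, 27.9 kcal/mol from the calculation, a distance of 0.4 kcal/mol, inside the margin.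

How often such an estimate holds was counted on some computed cases of the class; for further cases it may hold less often.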